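Two bonds have to be made in `CC[C:7]#[N+:8][S-:5].C[N:3]=[CH2:2]>>CC[C:7]1=[N:8][S:5][CH2:2][N:3]1C`: C7-N3 and S5-C2. No bond breaks outright as drawn; instead, C7-N8 goes from a triple bond in `CC[C:7]#[N+:8][S-:5]` to a double bond in `CC[C:7]1=[N:8][S:5][CH2:2][N:3]1C`, and N3-C2 of `[CH2:2]=[N:3]C` drops to a single bond. C7 ends up joined to the ethyl group, N8 and N3, while S5 ends up joined to N8 and C2. The formal positive charge on N8 and the formal negative charge on S5 are absent from the product. The product holds a five-membered ring.

The step drawn here, read from left to right, is a 1,3-dipolar cycloaddition of a nitrile sulfide to an imine.

How high is the barrier of this step? Is that height one number or several, and what separates one quoted value from the next when the saddle point stays the same?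

A number for the height needs a convention: energies are given in electronic energy at ωB97M-V/def2-TZVP//B3LYP-D3(BJ)/def2-SVP in the gas phase and a barrier is counted from the separated molecules, unless something else is named. On that footing the calculation gives a 2.6 kcal/mol barrier above the separated molecules, in electronic energy at ωB97M-V/def2-TZVP//B3LYP-D3(BJ)/def2-SVP in the gas phase. The zero-point energy is the next term to bring in. With it the step has a 3.9 kcal/mol barrier above the separated molecules, in electronic energy with zero-point energy at ωB97M-V/def2-TZVP//B3LYP-D3(BJ)/def2-SVP in the gas phase. Counted as a shift, at B3LYP-D3(BJ)/def2-SVP in the gas phase, electronic energy with zero-point energy in place of electronic energy raises the barrier, counted from the separated molecules, by 1.3 kcal/mol.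

Enthalpy is the next kind of energy. For this saddle point the calculation yields a 3.3 kcal/mol barrier above the separated molecules, in enthalpy at ωB97M-V/def2-TZVP//B3LYP-D3(BJ)/def2-SVP in the gas phase. As a difference, at B3LYP-D3(BJ)/def2-SVP in the gas phase, enthalpy in place of electronic energy moves the barrier, counted from the separated molecules, by 0.7 kcal/mol: the two values count as about the same.

In the harmonic treatment the step has a 15.7 kcal/mol barrier above the separated molecules, in free energy (harmonic, 1 atm) at ωB97M-V/def2-TZVP//B3LYP-D3(BJ)/def2-SVP in the gas phase. Counted as a shift, at B3LYP-D3(BJ)/def2-SVP in the gas phase, free energy (harmonic, 1 atm) in place of electronic energy raises the barrier, counted from the separated molecules, by 13.1 kcal/mol.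

The treatment of low modes after Grimme gives each vibration an entropy between that of a harmonic oscillator and that of a free rotor, the closer to the rotor the softer the vibration, while zero-point energy and enthalpy stay harmonic. That treatment brings a 16.1 kcal/mol barrier above the separated molecules, in free energy (low modes after Grimme, 1 atm) at ωB97M-V/def2-TZVP//B3LYP-D3(BJ)/def2-SVP in the gas phase.

The standard state is the remaining choice. In the harmonic treatment the other standard state brings a 13.8 kcal/mol barrier above the separated molecules, in free energy (harmonic, 1 M) at ωB97M-V/def2-TZVP//B3LYP-D3(BJ)/def2-SVP in the gas phase. With the low modes after Grimme it brings a 14.2 kcal/mol barrier above the separated molecules, in free energy (low modes after Grimme, 1 M) at ωB97M-V/def2-TZVP//B3LYP-D3(BJ)/def2-SVP in the gas phase.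

The step leads to the ring. The calculation finds a reaction energy of -40.9 kcal/mol between the minima at the two ends of the path, in electronic energy at ωB97M-V/def2-TZVP//B3LYP-D3(BJ)/def2-SVP in the gas phase. The path also has a reaction energy of -33.6 kcal/mol between the minima at the two ends of the path, in electronic energy at B3LYP-D3(BJ)/def2-SVP in the gas phase.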